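Bonds to make and break in `N#C[C:1]1(C#N)[CH2:4][N:7]1c1cccc(C(F)(F)F)c1>>N#C[C-:1](C#N)[N+:7](c1cccc(C(F)(F)F)c1)=[CH2:4]`: C1-C4 breaks, and no pair of atoms that starts apart ends up joined. The starting molecule is neutral as drawn and holds one three-membered ring made of two carbons and a nitrogen, with a separate benzene ring attached to the nitrogen. Labels for the small ring: C1 and C4 are the carbons, N7 is the nitrogen. C1 is the fully substituted ring carbon, and its two remaining bonds go to two cyano groups. C4 is the ring's methylene carbon, with two hydrogens and no other substituent. N7 has its third bond to the benzene ring, and that ring carries a trifluoromethyl group meta to N7. Opening the small ring gives an open chain of three atoms with N7 in the middle. N7-C4 rises to a double bond, which makes C4 a methylene end and gives N7 a formal positive charge. C1 now bears a formal negative charge, on the atom next to N7, and the molecule as a whole has no net charge.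

Of this reaction's class 49 reactions are computed by us and summarised on a card (the numbers of one class's reactions, counted together); each is, as drawn, a ring opening of an aziridine to an azomethine ylide; all of them start from an aziridine-2,2-dicarbonitrile with an aryl or hetaryl group on nitrogen. The setting: electronic energy, ωB97M-V/def2-TZVP//B3LYP-D3(BJ)/def2-SVP, the gas phase; a barrier is measured from the minimum at the reactant end of the path. The card's barriers have a median of 32.6 kcal/mol; eight of ten lie between 32.1 kcal/mol and 33.5 kcal/mol. The card checks itself: one member is left out and estimated by the median of the rest, and so each in turn; the mean miss is 0.6 kcal/mol, and 98% of the members are met within two kcal/mol. Left out in its turn, this reaction is given 32.6 kcal/mol. This reaction's own calculation finds a barrier of 33.1 kcal/mol. Among the card's barriers this one lies inside the span that holds eight of ten. The estimate missed by 0.5 kcal/mol, too low; that is about as large as the card's mean error of 0.6 kcal/mol. At the saddle point, eight of ten of the card's reactions show C1-C4 at 2.00 Å to 2.02 Å; estimate 2.01 Å, calculation 2.01 Å.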